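`Fc1ccc([NH2+:3][BH3-:9])cc1.COC[N:8]=[CH2:1]`

Bonds to make: H3-N8 and H9-C1. Bonds to break: H3-N3 and B9-H9. Each of the two hydrogens, H9 and H3, appears in two of these. The reaction as drawn, with labels on the reacting atoms: `Fc1ccc([NH2+:3][BH3-:9])cc1.COC[N:8]=[CH2:1]>>Fc1ccc([NH:3][BH2:9])cc1.COC[NH:8][CH3:1]`. The step drawn here, read from left to right, is a transfer of two hydrogens from an amine borane to an imine.

Reading the left side. The amine borane `[BH3-:9][NH2+:3]c1ccc(F)cc1` has N3 bonded to B9, to H3 and to a benzene ring with fluorine para to N3. As drawn, N3 carries the plus charge and B9 the minus charge. H9 stands on B9. The imine `[CH2:1]=[N:8]COC` has a double bond between C1 and N8; C1 is a methylene end and N8 bears the methoxymethyl group.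

Reading the right side. In `[BH2:9][NH:3]c1ccc(F)cc1`, N3 and B9 are still bonded, both formal charges are gone, and H9 and H3 are off. In `[CH3:1][NH:8]COC`, the former H3 stands on N8 and the former H9 stands on C1, so C1 is now a methyl carbon and N8 a secondary amine nitrogen. C1-N8 drops to a single bond. So H3 goes from one nitrogen to another, and H9 goes from boron to carbon.

Conventions for these notes. The setting, unless another is named: electronic energy, B3LYP-D3(BJ)/def2-SVP, the gas phase, with a barrier measured from the complex of the two partners. Bond orders are Wiberg bond orders in the IAO basis and charges are IAO charges.

Four bonds to track from here on: H3-N8 and H9-C1 on the forming side, H3-N3 and B9-H9 on the breaking side. Take H3 and H9, each with one old bond and one new one. 4% into the stretch of the path in which the bonds change, the electronic energy at B3LYP-D3(BJ)/def2-SVP in the gas phase stands at 9.4 kcal/mol above the complex of the two partners; H3-N8 is 1.66 Å long (bond order 0.15), H9-C1 is 2.07 Å long (0.06), H3-N3 is 1.06 Å long (0.73), B9-H9 is 1.23 Å long (0.91).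

The path has a single stage. Where does the transition state lie? The transition state comes at 37% of the stretch of the path in which the bonds change. How high is that point? The calculation gives a 16.7 kcal/mol barrier at B3LYP-D3(BJ)/def2-SVP in the gas phase, in electronic energy, above the complex of the two partners. Right beside it stands a 21.5 kcal/mol barrier at ωB97M-V/def2-TZVP//B3LYP-D3(BJ)/def2-SVP in the gas phase, in electronic energy, above the complex of the two partners. How much of the bond change has happened by then? The four forming and breaking bonds have made 34% of their change in bond order at the transition state, on average: by that measure (under 40% early, over 60% late) it is early; where it lies on the way, in per cent of the stretch, is another measure.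

Next stop on the path: H3-N3 and B9-H9, the two bonds that break, beside H3-N8 and H9-C1, the two that form. 75% into the stretch of the path in which the bonds change, the electronic energy at B3LYP-D3(BJ)/def2-SVP in the gas phase stands at 11.3 kcal/mol below the complex of the two partners; H3-N8 is 1.02 Å long (bond order 0.84), H9-C1 is 1.14 Å long (0.82), H3-N3 is 1.77 Å long (0.07), B9-H9 is 1.76 Å long (0.13). From the point at 75% of that stretch the energy has 17.1 kcal/mol yet to fall to the minimum at the product end of the path. The step has a reaction energy of -28.4 kcal/mol at B3LYP-D3(BJ)/def2-SVP in the gas phase, in electronic energy, between the minima at the two ends of the path.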